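The forecaster had the structures in front of it and was told which bonds change. It had no energy, no length and no charge from any calculation. I start where it started, with the step as drawn: `C1CC[CH:9]=[N+:6]([O-:5])C1.C/[CH:8]=[CH:7]\CC#N>>C[C@@H:8]1[O:5][N:6]2CCCC[C@@H:9]2[C@@H:7]1CC#N`.

As drawn, from left to right, this step is a 1,3-dipolar cycloaddition of a nitrone to an alkene.

Partner A is `[O-:5][N+:6]1=[CH:9]CCCC1`, which bears O5, N6 and C9, and partner B is `C/[CH:8]=[CH:7]\CC#N`, which bears C7 and C8.

I read the structures. Partner A is a six-membered ring. C9 carries one hydrogen and is double-bonded to N6. N6 has the formal plus charge, and O5 on it has the formal minus charge. In partner B, C8 bears the methyl group. C7 bears a methylene, and the cyano group sits on that methylene. The double bond C7-C8 is drawn cis. Two bonds form: C9-C7 and O5-C8. C9-N6 drops to a single bond. C7-C8 drops to a single bond. A five-membered ring closes through O5, N6, C9, C7 and C8.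

Now the forecaster's reasoning, in brief. The forecaster judged the alkene to be unactivated. It reasoned that the methylene would insulate the cyano group from the double bond. It thought that the cyano group could exert only a mild inductive pull. The forecaster concluded that the orbital match between nitrone and alkene would be modest. It expected a barrier in the range of additions to unactivated alkenes. The forecaster argued that the entropy lost in bringing two molecules together would add a large amount to the free-energy barrier.

Then the geometry. The forecaster reasoned that C9-C7 would be slightly more advanced because it would join two carbons, one of them the polarizable nitrone carbon. It expected O5-C8 to stay marginally behind because it mistook oxygen for the less nucleophilic end, though in a nitrone oxygen is the more nucleophilic one. Both distances should be close to one another. The transition state should be central, neither early nor late.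

I leave the forecast there and go to the calculation. I want the height of the climb before anything else. Energies are given in free energy (low modes after Grimme, 1 atm) at ωB97M-V/def2-TZVP//B3LYP-D3(BJ)/def2-SVP in the gas phase and a barrier is counted from the separated molecules, unless something else is named. The transition state computed for this step is the endo one; the exo one lies lower in energy.

I split the climb into what the partners pay and what they get back. The 14.1 kcal/mol of electronic energy to distort partner A, the 14.0 kcal/mol of electronic energy to distort partner B and the electronic interaction energy of -22.9 kcal/mol between them add up to the barrier of 5.2 kcal/mol in electronic energy above the separated molecules at B3LYP-D3(BJ)/def2-SVP in the gas phase.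

Next, the surroundings. Going from the gas phase to the SMD (solvation model based on density) continuum model of toluene at B3LYP-D3(BJ)/def2-SVP, in electronic energy, raises the barrier, counted from the separated molecules, by 3.9 kcal/mol. Going from the gas phase to the SMD (solvation model based on density) continuum model of acetonitrile at B3LYP-D3(BJ)/def2-SVP, in electronic energy, raises the barrier, counted from the separated molecules, by 5.5 kcal/mol.

Now the free energy of the climb, level by level. On the geometries optimised at B3LYP-D3(BJ)/def2-SVP, the saddle point's and those of the minima on both sides, the barrier in free energy (low modes after Grimme, 1 atm) above the separated molecules in the gas phase comes to 21.4 kcal/mol at B3LYP-D3(BJ)/def2-SVP, 33.3 kcal/mol at B3LYP/6-31G(d), 21.6 kcal/mol at B3LYP-D3(BJ)/6-31G(d), 23.6 kcal/mol at M06-2X/6-31G(d) and 27.8 kcal/mol at ωB97M-V/def2-TZVP. The blind forecast of 27.5 kcal/mol for the barrier in free energy (low modes after Grimme, 1 atm) above the separated molecules at ωB97M-V/def2-TZVP//B3LYP-D3(BJ)/def2-SVP in the gas phase turned out 0.3 kcal/mol too low, which counts as a hit.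

Across the whole step, the calculation has a -18.4 kcal/mol reaction energy in free energy (low modes after Grimme, 1 atm) between the separate, relaxed molecules of the two sides at ωB97M-V/def2-TZVP//B3LYP-D3(BJ)/def2-SVP in the gas phase.

I turn to the saddle point, one forming bond at a time. The optimised structure has a C9-C7 distance of 2.19 Å at the transition state. The forecast of 2.20 Å for C9-C7 turned out 0.01 Å too long, which counts as a hit.

Now the carbon-oxygen contact. The saddle point shows an O5-C8 distance of 2.02 Å. The forecast of 2.25 Å for O5-C8 turned out 0.23 Å too long.

For scale, I set beside these a C9-C7 distance of 1.56 Å at the product end of the path and an O5-C8 distance of 1.45 Å.

Lengths alone are thin, so I go to the electrons. The charges are IAO charges and the bond orders are of Wiberg's kind, in the IAO basis, at B3LYP-D3(BJ)/def2-SVP. The two forming bonds have a bond order of 0.40 for C9-C7 at the transition state and a bond order of 0.40 for O5-C8. The bonds already present in the partners stand at a bond order of 1.34 for C9-N6, a bond order of 1.44 for C7-C8 and a bond order of 1.18 for O5-N6.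

Two atoms next, each at both places. For the oxygen I set O5 with a charge of -0.54 e at the reactant end of the path beside O5 with a charge of -0.43 e at the transition state. For the alkene carbon I set C7 with a charge of -0.17 e at the reactant end of the path beside C7 with a charge of -0.21 e at the transition state.

One question remains. Where does the transition state stand between the two ends of the path? On average the two forming bonds stand at 42% of their change in bond order. The calculation assigns a synchronicity of 1.00 at the transition state. At the transition state, O5-C8 and C9-C7 are about equally far along. Along the path C9-C7 and O5-C8 change together. The blind forecast that the transition state would be central holds: this is a central transition state.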